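`O=C(c1ccc(-[c:7]2[n:4][s:9][c:6](=O)[o:3]2)cc1)C(F)(F)F`

As drawn, the reacting carbon C7 carries a benzene ring and the reacting carbon C6 carries an exocyclic carbonyl oxygen in `O=C(c1ccc(-[c:7]2[n:4][s:9][c:6](=O)[o:3]2)cc1)C(F)(F)F>>O=C(c1ccc([C:7]#[N+:4][S-:9])cc1)C(F)(F)F.O=[C:6]=[O:3]`. The step drawn here, read from left to right, is a loss of carbon dioxide from a 1,3,4-oxathiazol-2-one to a nitrile sulfide. The reactant `O=C(c1ccc(-[c:7]2[n:4][s:9][c:6](=O)[o:3]2)cc1)C(F)(F)F` contains a five-membered ring of the atoms C7, N4, S9, C6 and O3, taken in that sequence, with O3 bonded back to C7. Neither C7 nor C6 bears a hydrogen atom. C7 has N4 and O3 as its ring neighbours, and C6 has S9 and O3. The benzene ring has a second substituent para to C7, a trifluoroacetyl group: a ketone carbonyl bearing a trifluoromethyl group. None of the atoms of that group carries a label. The product side consists of two separate molecules. In `O=C(c1ccc([C:7]#[N+:4][S-:9])cc1)C(F)(F)F`, the benzene ring bears the open chain of C7, N4 and S9, with a formal positive charge on N4 and a formal negative charge on S9. The other product, `O=[C:6]=[O:3]`, consists of C6, O3 and the exocyclic oxygen of the reactant. Two bonds break, C7-O3 and S9-C6, and the ring opens at both places, separating C6 and its two oxygen atoms from the chain of C7, N4 and S9. No new bond joins a pair of atoms that were unbonded in the reactant. The ring bond C7-N4 is drawn as a triple bond on the product side, and the ring bond C6-O3 as a double bond. The geometries come from B3LYP-D3(BJ)/def2-SVP and stay the same at both levels; by reaction energy is meant the difference between the separate, relaxed molecules of the two sides; the comparison is of electronic energies in the gas phase. At B3LYP-D3(BJ)/def2-SVP this step's reaction energy is 14.2 kcal/mol; at ωB97M-V/def2-TZVP it is 22.5 kcal/mol: the reaction energy shifts by +8.3 kcal/mol. Among the 261 steps counted for this class, shifts run from +6.1 kcal/mol to +9.0 kcal/mol in eight cases of ten, with a median of +7.5 kcal/mol; this step is among those counted and lies inside that span. For a further step of this class, add 7.5 kcal/mol to the value at B3LYP-D3(BJ)/def2-SVP, and the result estimates its reaction energy at ωB97M-V/def2-TZVP, allowing 1.5 kcal/mol (how far the span above reaches from its median); the margin tells how well the one level can stand in for the other in this class, not how accurate either is. This step by the rule: 14.2 kcal/mol plus 7.5 kcal/mol comes to 21.7 kcal/mol; the value computed at ωB97M-V/def2-TZVP is 22.5 kcal/mol, a gap of 0.8 kcal/mol, inside the margin.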